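Question: for the addition of `N/C=C/N` to `CNN=O`, giving `[H]/N=C/C(N)ONNC`, describe the step from its structures and state the barrier at each level applied to the optimised geometries.

Answer. In `N/[CH:6]=[CH:4]/[NH2:3]` the carbons C4 and C6 are joined by a double bond, and each of them carries an amino group; the amino nitrogen on C4 is N3, and H3 is one of its hydrogens. In `C[NH:8][N:5]=[O:10]` the nitrogen N5 is doubly bonded to the terminal oxygen O10 and singly bonded to N8, which bears a methyl group and a hydrogen. The product `[H]/[N:3]=[CH:4]/[CH:6](N)[O:10][NH:5][NH:8]C` tells which bonds must change. O10-C6 forms and N5-H3 forms, while N3-H3 breaks. N3-C4 rises to a double bond, C4-C6 drops to a single bond, and N5-O10 drops to a single bond. The hydrogen thus passes from one molecule to the other while the oxygen attaches to carbon in the same step. At the saddle point six of the named atoms, H3, N3, C4, C6, O10 and N5, form a ring; N8 lies outside it, attached to N5.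

How high is the barrier, and by how much does the number differ between the levels? One convention is needed beforehand: the level is B3LYP-D3(BJ)/def2-SVP in the gas phase and the energies are given in electronic energy, unless something else is named; a barrier is counted from the separated molecules. The optimisation of the saddle point and the minima yields a barrier of 26.1 kcal/mol in electronic energy above the separated molecules at B3LYP-D3(BJ)/def2-SVP in the gas phase. Next in line is the single point with the dispersion term left off, which gives a barrier of 32.1 kcal/mol in electronic energy above the separated molecules at B3LYP/def2-SVP//B3LYP-D3(BJ)/def2-SVP in the gas phase. As for the shift, set against B3LYP-D3(BJ)/def2-SVP, B3LYP/def2-SVP//B3LYP-D3(BJ)/def2-SVP raises the barrier, counted from the separated molecules, by 6.0 kcal/mol, both in electronic energy in the gas phase. The remaining single point returns a barrier of 39.7 kcal/mol in electronic energy above the separated molecules at ωB97M-V/def2-TZVP//B3LYP-D3(BJ)/def2-SVP in the gas phase. Set against B3LYP-D3(BJ)/def2-SVP, ωB97M-V/def2-TZVP//B3LYP-D3(BJ)/def2-SVP raises the barrier, counted from the separated molecules, by 13.6 kcal/mol, both in electronic energy in the gas phase.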